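`C[C:1](=[O:5])[C@H:4](c1ccncc1)[SiH3:2]>>C/[C:1]([O:5][SiH3:2])=[CH:4]/c1ccncc1`

`C[C:1](=[O:5])[C@H:4](c1ccco1)[SiH3:2]>>C/[C:1]([O:5][SiH3:2])=[CH:4]/c1ccco1`

As drawn, from left to right, either reaction is a 1,3-shift of a silyl group from carbon to oxygen.

The two reactions differ in a single group, the ring bonded to C4. The 4-pyridyl member carries a six-membered ring with one ring nitrogen, attached through the ring carbon opposite that nitrogen. The 2-furyl member carries a five-membered ring with one ring oxygen, attached through a ring carbon next to that oxygen. Each reactant is a methyl ketone in which C1 bears the methyl group, is double-bonded to O5 and is bonded to C4. C4 is a stereocentre and also bears one hydrogen and a silyl group, whose silicon is Si2. In both reactions the Si2-O5 bond forms and the Si2-C4 bond breaks. The C4-C1 bond rises to a double bond, and the C1-O5 bond drops to a single bond. The changed group therefore stands on an atom that loses a bond, and it is two bonds away from Si2 in the reactant. Each product is a silyl enol ether: Si2 is bonded to O5, C1 bears the methyl group and O5, and C4 bears its hydrogen and its ring.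

The numbers compared are barriers at B3LYP-D3(BJ)/def2-SVP in the gas phase; both kinds of energy are computed on one set of geometries, optimised at B3LYP-D3(BJ)/def2-SVP, with the harmonic frequencies from there; two barriers that lie 1.0 kcal/mol or less apart count as too close to call; a barrier means, for both members, the height above the reactant at its lowest located minimum; a free energy here means 298.15 K and an ideal gas at 1 atm for every molecule.

For the 4-pyridyl member the barrier in electronic energy is 30.6 kcal/mol, for the 2-furyl member it is 32.5 kcal/mol: the 4-pyridyl member has the lower barrier, by 1.9 kcal/mol.

The 4-pyridyl member comes to a barrier of 31.1 kcal/mol in free energy, the 2-furyl member to one of 32.6 kcal/mol; the 4-pyridyl member's is the lower by 1.5 kcal/mol.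

The 4-pyridyl member's barrier moves by +0.5 kcal/mol from electronic energy to free energy, the 2-furyl member's by +0.1 kcal/mol; taken as the 2-furyl member's barrier less the 4-pyridyl member's, the gap is +1.9 kcal/mol in electronic energy and +1.5 kcal/mol in free energy, a move of 0.4 kcal/mol.

For the 196 pairs counted in this class, which 185 reactions make up, a single barrier moves by a median of 0.4 kcal/mol, the gap of a pair by a median of 0.5 kcal/mol, signs left aside; eight of ten gaps stay within 0.9 kcal/mol; of the 127 pairs whose gap is called in electronic energy, the order in free energy is the same in 105, the reverse in none and too close to call in 22; the count takes in this pair too.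

With a further pair of the class in view, the gap in electronic energy stands for the gap in free energy, give or take 0.9 kcal/mol in eight cases of ten; a single barrier moves no further here than a gap: 0.4 kcal/mol in the median against 0.5 kcal/mol; none of these numbers says how accurate the harmonic treatment is.

Worked on this pair: a move of 0.4 kcal/mol, within the allowance of 0.9 kcal/mol; the 4-pyridyl member has the lower barrier in electronic energy and in free energy alike: the order holds.

How often such an estimate holds was counted on some computed cases of the class; for further cases it may hold less often.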